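The trifluoromethyl member as drawn: `O=C1CC[N+:3](=[CH2:9])[N-:4]1.FC(F)(F)[C:2]#[CH:1]>>O=C1CC[N:3]2[CH2:9][C:2](C(F)(F)F)=[CH:1][N:4]12`. The chloro member as drawn: `O=C1CC[N+:3](=[CH2:9])[N-:4]1.Cl[C:2]#[CH:1]>>O=C1CC[N:3]2[CH2:9][C:2](Cl)=[CH:1][N:4]12`. Taken from left to right as drawn, each of the two reactions is a 1,3-dipolar cycloaddition of an azomethine imine to an alkyne.

One group separates the two: the trifluoromethyl member has a trifluoromethyl group on C2 of the alkyne, and the chloro member has a chlorine atom there. The left-hand side of each reaction holds two molecules. One is the azomethine imine, a five-membered ring with a positive charge on N3 and a negative charge on the neighbouring N4; a methylene end, C9, is double-bonded to N3. The other is the alkyne, with a hydrogen on C1 and the varied group on C2. The right-hand side of each reaction is one neutral molecule: two five-membered rings that share N3 and N4. Two bonds form, C9-C2 and N4-C1, and they close the new ring N3, C9, C2, C1, N4. C9-N3 drops to a single bond. C2-C1 is a triple bond on the left-hand side and a double bond on the right-hand side. No bond breaks as drawn, and both formal charges are gone. On both sides the varied group sits directly on C2, an atom whose bonds change, next to C1; on the right-hand side it is next to C9 as well.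

Only the kind of energy changes; level and medium stay B3LYP-D3(BJ)/def2-SVP and the gas phase; right-hand side less left-hand side, taken between the separate, relaxed molecules of the two sides: that is either member's reaction energy; lower means more negative or less positive, and a lower member is named only where the two differ by more than 1.0 kcal/mol; structures are not part of the comparison: reactants and products are those of B3LYP-D3(BJ)/def2-SVP, and so are the harmonic frequencies; in the zero-point-corrected energy each molecule's electronic energy is raised by the zero-point energy of its harmonic vibrations.

The trifluoromethyl member's reaction energy in electronic energy amounts to -68.7 kcal/mol, the chloro member's to -65.8 kcal/mol: a difference of 2.9 kcal/mol, and the trifluoromethyl member lies lower.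

In the zero-point-corrected energy, -64.2 kcal/mol is computed as the reaction energy of the trifluoromethyl member, -61.4 kcal/mol as that of the chloro member: a difference of 2.8 kcal/mol, and the trifluoromethyl member lies lower.

Run the chloro member's reaction forwards and the trifluoromethyl member's backwards, on paper: the energy of that exchange is the chloro member's reaction energy less the trifluoromethyl member's.

Between electronic energy and the zero-point-corrected energy the shifts in reaction energy are +4.5 kcal/mol for the trifluoromethyl member, +4.4 kcal/mol for the chloro member; the difference was +2.9 kcal/mol and becomes +2.8 kcal/mol: a change of 0.1 kcal/mol.

For 263 counted pairs from 257 reactions of the class, by size, reaction energies shift by 4.4 kcal/mol in the median and differences change by 0.1 kcal/mol; eight in ten differences change by no more than 0.3 kcal/mol; for the 197 pairs that can be ranked in electronic energy, the ranking in the zero-point-corrected energy is the same in 194, reversed in none and too close to call in 3; this pair is one of the pairs counted for the class.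

If a pair is a new one of this class, the difference in the zero-point-corrected energy can be put equal to the one in electronic energy, a rule that is off by 0.3 kcal/mol or less eight times out of ten; the ranking is kept in 194 of 197 ranked pairs; single reaction energies are shifted at least twice as much, 4.4 kcal/mol against 0.1 kcal/mol in the median; the counts compare one setting with the other and give no verdict on the harmonic treatment.

The rule, applied to this pair, misses by 0.1 kcal/mol, within the 0.3 kcal/mol allowed; the ranking is the same both times: the trifluoromethyl member lies lower in electronic energy and in the zero-point-corrected energy.

How often such an estimate holds was counted on some computed cases of the class; for further cases it may hold less often.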